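Look at the two molecules before anything else. The dipole is `Br[C:5]#[N+:1][O-:7]`: a bromine sits on C5, C5 is joined to N1, and N1 carries the oxygen O7 with its formal negative charge. The alkene partner is `O=C1CCC[CH:3]=[C:6]1Cl`, a ring of six atoms with a ketone in it. Its double bond runs between C3 and C6. What sits on these two atoms? C3 bears one hydrogen and a ring methylene neighbour. C6 bears the chlorine and stands next to the carbonyl carbon.

Which way round can the dipole add? There are two ways. On path 2 the new bonds are C5-C6 and O7-C3, and the product is `O=C1CCC[C@H:3]2[O:7][N:1]=[C:5](Br)[C@@:6]12Cl`. On path 1 the new bonds are C5-C3 and O7-C6, and the product is `O=C1CCC[C@H:3]2[C:5](Br)=[N:1][O:7][C@@:6]12Cl`. In both cases C6 ends up with four non-hydrogen neighbours, and the reacting atoms make a ring of five atoms at the transition state.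

What would you say from the drawings alone? A forecaster who saw only the structures reasoned that the carbon end of the dipole would be the more demanding and directional end, and that it should seek the alkene carbon with fewer substituents. The forecaster thought that the oxygen end could approach the chlorinated carbon with little trouble. The forecaster argued that negative character would gather on C6 once C5 began to bond to C3, and that the carbonyl and the chlorine should steady it there. The forecaster expected that path 1 would have the lower barrier by several units of energy.

A word on conventions: the level is ωB97M-V/def2-TZVP//B3LYP-D3(BJ)/def2-SVP in the gas phase and the energies are given in electronic energy, unless something else is named; a barrier is counted from the separated molecules. Now the ranking of the two paths. The blind forecast that path 1 would have the lower barrier does not hold: the barrier in electronic energy above the separated molecules at ωB97M-V/def2-TZVP//B3LYP-D3(BJ)/def2-SVP in the gas phase on path 2, 8.9 kcal/mol, is lower than that on path 1, 11.8 kcal/mol. As for the size of the gap, the blind forecast of 3.5 kcal/mol for the gap by which path 1 would lie below the other, both barriers taken in electronic energy above the separated molecules at ωB97M-V/def2-TZVP//B3LYP-D3(BJ)/def2-SVP in the gas phase, came out 6.4 kcal/mol too large.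

Follow each path to its saddle point. Before you read bond progress, note that the charges are IAO charges and the bond orders are of Wiberg's kind, in the IAO basis, at B3LYP-D3(BJ)/def2-SVP. The optimised structure has lengths of 2.27 Å for C5-C6 and 2.21 Å for O7-C3 at the transition state of path 2. How far have these two bonds come? O7-C3 and C5-C6 are about equally far along at the transition state of path 2. Turn to the other orientation, where you find lengths of 2.15 Å for C5-C3 and 2.48 Å for O7-C6 at the transition state of path 1. Here at the transition state of path 1, C5-C3 is further along than O7-C6. On the position along the path, the transition state is early in both paths.

What do the two saddle points share? In the calculation, the two paths are about the same in the charge on C5 and the charge on O7, all at the transition state. The alkene carbons are where you look next. Path 2 shows C6 with a charge of -0.09 e at the transition state of path 2 and C3 with a charge of -0.06 e. Path 1 shows C3 with a charge of -0.13 e at the transition state of path 1 and C6 with a charge of -0.05 e. These charges do not bear out the forecaster's guess that negative character would gather on C6, since C3 is the more negative alkene carbon here.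

And the products? For the energies of reaction, the reaction energy in electronic energy between the separate, relaxed molecules of the two sides at ωB97M-V/def2-TZVP//B3LYP-D3(BJ)/def2-SVP in the gas phase on path 1, -53.8 kcal/mol, is lower than that on path 2, -51.2 kcal/mol. With the geometry's own method, the barrier in electronic energy above the separated molecules at B3LYP-D3(BJ)/def2-SVP in the gas phase on path 1, 6.1 kcal/mol, is higher than that on path 2, 4.4 kcal/mol.

That brings you to the verdict: path 2 is favoured over path 1, of the paths computed. The computed margin is stated so: the barrier in electronic energy above the separated molecules at ωB97M-V/def2-TZVP//B3LYP-D3(BJ)/def2-SVP in the gas phase of path 2 lies 2.9 kcal/mol below that of path 1.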